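`C/C(=N\N)[CH2:1][C:8]#[N:2]`

Two bonds are at issue, C1-N2 and C1-C8, in the reaction `C/C(=N\N)[CH2:1][C:8]#[N:2]>>C/C(=N\N)[CH2:1][N+:2]#[C-:8]`. A carbon-nitrogen bond forms and a carbon-carbon bond breaks: this pattern the step shares with the other members of its class, steps that start from one molecule, all from two public data sets, all recomputed at one level. Of a structure only the changing bonds, and which of them have an atom in common, decide on membership; 10 non-hydrogen atoms is the largest member's size. The reactant is the hydrazone of a ketone: its imine carbon carries a methyl group on one side and the methylene carbon C1 on the other, and its imine nitrogen carries an amino group. C1 bears two hydrogens and the cyano group, whose carbon C8 is the atom attached to C1 and whose nitrogen N2 is the terminal atom, joined to C8 by a triple bond. Neither C8 nor N2 carries a formal charge in the reactant, and C8 is the only neighbour of N2. The atoms C1, C8 and N2 form a chain with C8 in the middle, and C1 and N2 have no bond between them. C1-C8 breaks and C1-N2 forms in the same step. The product is an isocyanide: the new bond C1-N2 ties the methylene carbon to nitrogen, N2 now bears a formal positive charge, and C8, now the terminal atom, bears a formal negative charge. The two barriers told here count from the minimum at the reactant end of the path; in this class one molecule passes through the saddle point; all at B3LYP-D3(BJ)/def2-SVP in the gas phase, the geometries and harmonic frequencies too. No vibration is ever at rest; what all of them keep at absolute zero is the zero-point energy, and its change enters the barrier. In electronic energy the barrier is 61.8 kcal/mol, with zero-point energy 59.8 kcal/mol: this step's correction comes to -2.0 kcal/mol. Over 250 counted steps of the class: a median correction of -2.1 kcal/mol, -3.1 kcal/mol to -1.7 kcal/mol for four in five; this step's correction lies inside that range. The rule to carry over: electronic barrier less 2.1 kcal/mol gives the barrier with zero-point energy, within 1.0 kcal/mol for at least four in five counted steps. The rule's answer for this step is 59.7 kcal/mol, the calculated barrier 59.8 kcal/mol; they part by 0.1 kcal/mol: inside the margin.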